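`O=[C:7]=[CH:6]F.c1csc([CH:1]=[O:3])c1`

Look first at the two partners as drawn. The aldehyde `[O:3]=[CH:1]c1cccs1` carries a thiophene ring on its carbonyl carbon C1, with one hydrogen beside it and the oxygen O3 double-bonded to it. This partner stays the same throughout. The other partner is a ketene: the central carbon C7 has a double bond to its own oxygen and a double bond to the end carbon C6, and C6 carries one hydrogen plus the group that changes. That group sits right on a reacting atom, with C7 as its neighbour. The fluoro member starts from `O=[C:7]=[CH:6]F`, the bromo member from `O=[C:7]=[CH:6]Br`, the methyl member from `C[CH:6]=[C:7]=O` and the chloro member from `O=[C:7]=[CH:6]Cl`. Three of them put a halogen straight on C6, and the methyl member puts a carbon there.

All four do the same job, written out for the fluoro member as `O=[C:7]=[CH:6]F.c1csc([CH:1]=[O:3])c1>>O=[C:7]1[C@H:6](F)[C@@H:1](c2cccs2)[O:3]1`. Two bonds form, C6-C1 and C7-O3. C6-C7 drops to a single bond, and C1-O3 drops to a single bond. The product `O=C1O[C@H](c2cccs2)[C@H]1F` has a four-membered ring of three carbons and one oxygen, with the varied group on one ring carbon and the thiophene on the carbon next to it.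

What should the group on C6 do to the climb? The forecaster reasoned that O3 would attack C7 and that negative charge would gather on C6 as C6 captured C1. It reasoned that the barrier would depend on how well the group tolerated that charge and how electrophilic it made C7. The forecaster expected that the three halogens would draw electron density away and steady the charge, so all three should sit below the methyl member. It expected that the methyl group would push electron density into the ketene and make C7 less electrophilic, so that member should come highest. Among the halogens, the forecaster expected that fluorine would come highest, since its tight lone pairs should repel the charge and its donation should weaken C7 as a target. Chlorine and bromine should spread the charge better because they are softer, and bromine should do this best of the three. The forecaster judged that the barriers would climb from bromo through chloro and fluoro to methyl.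

Now to the calculation, where unless something else is named, an energy here is an electronic energy at ωB97M-V/def2-TZVP on geometries from B3LYP-D3(BJ)/def2-SVP in the gas phase, and a barrier is counted from the separated molecules. As to the sequence across the four, the blind forecast that the barriers would rise in the order the bromo member, the chloro member, the fluoro member and the methyl member does not hold: in rising order of the barrier in electronic energy above the separated molecules at ωB97M-V/def2-TZVP//B3LYP-D3(BJ)/def2-SVP in the gas phase: the fluoro member, 9.9 kcal/mol; the chloro member, 15.4 kcal/mol; the bromo member, 17.2 kcal/mol; the methyl member, 22.6 kcal/mol. The whole spread comes to a range of 12.7 kcal/mol between the lowest and the highest value of the barrier in electronic energy above the separated molecules at ωB97M-V/def2-TZVP//B3LYP-D3(BJ)/def2-SVP in the gas phase in the series. A second count of the climb comes to a range of 11.2 kcal/mol between the lowest and the highest value of the barrier in electronic energy above the separated molecules at B3LYP-D3(BJ)/def2-SVP in the gas phase in the series.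

How much energy comes back when the ring closes in each member? In rising order of the reaction energy in electronic energy between the separate, relaxed molecules of the two sides at ωB97M-V/def2-TZVP//B3LYP-D3(BJ)/def2-SVP in the gas phase: the fluoro member, -40.3 kcal/mol; the chloro member, -33.3 kcal/mol; the bromo member, -31.9 kcal/mol; the methyl member, -30.2 kcal/mol.

Does the reaction energy go along with the barrier here?

Among the four members, the reaction energy between the separate, relaxed molecules of the two sides rises with the barrier in electronic energy above the separated molecules at ωB97M-V/def2-TZVP//B3LYP-D3(BJ)/def2-SVP in the gas phase.

Now the transition states themselves. For these, the charges are IAO charges and the bond orders are of Wiberg's kind, in the IAO basis, at B3LYP-D3(BJ)/def2-SVP.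

Where does the group on C6 show up in the charges? In rising order of the charge on C6 at the transition state: the bromo member, -0.40 e; the chloro member, -0.35 e; the methyl member, -0.29 e; the fluoro member, -0.05 e.

Does the charge on C6 go along with the barrier?

Among the four members, in four of the six pairs that differ in both, the lower barrier in electronic energy above the separated molecules at ωB97M-V/def2-TZVP//B3LYP-D3(BJ)/def2-SVP in the gas phase goes with the less negative charge on C6 at the transition state, in the other two with the more negative: the two do not go one way together.

How far have the two new bonds come at the top of the climb? On average the two forming bonds stand at 29% of their change in bond order at the transition state of the fluoro member, and the transition state of the fluoro member is early. On average the two forming bonds stand at 36% of their change in bond order at the transition state of the chloro member; the transition state of the chloro member is early. Then on average the two forming bonds stand at 39% of their change in bond order at the transition state of the bromo member, and the transition state of the bromo member is early. On average the two forming bonds stand at 41% of their change in bond order at the transition state of the methyl member, while the transition state of the methyl member is central.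

Each of the two new bonds can be looked at on its own. At the transition state of the fluoro member, C6-C1 is less advanced than C7-O3, and at the transition state of the chloro member, C6-C1 is less advanced than C7-O3. At the transition state of the bromo member, C7-O3 is further along than C6-C1, and C7-O3 is further along than C6-C1 at the transition state of the methyl member.

Across the new carbon-carbon bond, the optimised structures have a C6-C1 distance of 2.64 Å at the transition state of the fluoro member and a C6-C1 distance of 2.62 Å at the transition state of the chloro member. The other two stand at a C6-C1 distance of 2.60 Å at the transition state of the methyl member and a C6-C1 distance of 2.57 Å at the transition state of the bromo member.

How evenly do the bonds change on the way up? The calculation has a synchronicity of 0.50 at the transition state of the chloro member and a synchronicity of 0.52 at the transition state of the bromo member, next to a synchronicity of 0.53 at the transition state of the fluoro member and a synchronicity of 0.56 at the transition state of the methyl member.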